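The bonds to be made and broken can be read from `C[Se@@:3](=[O:4])[C:5]1([CH2:9]C#N)CCCCCC1>>C[Se:3][OH:4].N#C[CH:9]=[C:5]1CCCCCC1`. H9-O4 forms. H9-C9 breaks. C5-Se3 breaks. The step drawn here, read from left to right, is a selenoxide syn elimination. The left side is one neutral molecule, `C[Se@@:3](=[O:4])[C:5]1([CH2:9]C#N)CCCCCC1`, built on a seven-membered carbocycle. C5 is the ring carbon that bears selenium, and the cyanomethyl group is attached to it through C9. Se3 is a stereocentre as drawn: it bears a methyl group and O4, which is drawn doubly bonded to it. C9 is a methylene carbon carrying the cyano group, and H9 is one of its two hydrogens. O4 has no hydrogen on this side. The right side consists of two separate neutral molecules. The smaller, `C[Se:3][OH:4]`, contains Se3, O4 and H9: the selenium-oxygen bond is drawn single there, and the former H9 is attached to O4, which gives a hydroxyl group on selenium. Se3 is no stereocentre in this molecule as drawn. The other, `N#C[CH:9]=[C:5]1CCCCCC1`, contains C5 and C9, and it has no selenium. C9-C5 rises to a double bond. The cyano group stands at the C9 end of that double bond, and the ring is attached at the C5 end. Energies, geometries and harmonic frequencies alike come from B3LYP-D3(BJ)/def2-SVP, gas phase; both reaction energies are taken between the separate, relaxed molecules of the two sides, the reactant side's energy being taken off the product side's; in this class one molecule becomes two. The correction of this step is -1.8 kcal/mol: its reaction energy is -2.6 kcal/mol in electronic energy and -4.4 kcal/mol with zero-point energy. Every vibration keeps some energy even at absolute zero, its zero-point energy; one molecule ends as two, so some vibrations have turned into free motion, and the product side holds less zero-point energy. Leaving the class aside and counting all 8,144 computed steps in which one molecule becomes two, none larger than 24 non-hydrogen atoms, the corrections have their median at -3.8 kcal/mol; -5.0 kcal/mol to -2.4 kcal/mol holds four in five; for any such step of a class not counted here: take 3.8 kcal/mol off its electronic reaction energy; margin 1.4 kcal/mol. For the 106 steps counted in this class alone the correction has a median of -2.3 kcal/mol and spans -2.7 kcal/mol to -1.9 kcal/mol in four cases of five; this step lies over that range. The class's rule gives a further step's reaction energy with zero-point energy as its electronic reaction energy less 2.3 kcal/mol, give or take 0.4 kcal/mol, as far as that range reaches from the median; it is the correction's spread that the margin measures: how accurate the reaction energy is at this level is another matter. For this step the coarser estimate is -6.4 kcal/mol, the computed value -4.4 kcal/mol: 2.0 kcal/mol away, outside the coarser rule's margin of 1.4 kcal/mol. The class's rule, worked likewise: -2.6 kcal/mol less 2.3 kcal/mol gives -4.9 kcal/mol, 0.5 kcal/mol from the computed -4.4 kcal/mol, outside the class's margin of 0.4 kcal/mol; of the two the class's rule lands nearer.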